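The forecaster could see the drawn structures and the bonds that change; it could see no energy, no length and no charge. What it had before it was this step: `C/[N:3]=[N+:5](\C)[N-:7]C(=O)C(F)(F)F.C/[CH:6]=[CH:9]/C>>C[N:3]1[N:5](C)[N:7](C(=O)C(F)(F)F)[C@H:9](C)[C@H:6]1C`.

The step drawn here, read from left to right, is a 1,3-dipolar cycloaddition of an azimine to an alkene.

Partner A is `C/[N:3]=[N+:5](\C)[N-:7]C(=O)C(F)(F)F`, which bears N3, N5 and N7, and partner B is `C/[CH:6]=[CH:9]/C`, which bears C6 and C9.

In partner A, N5 stands in the middle of the three nitrogens and carries a formal positive charge and a methyl group. N3 carries a methyl group and a double bond to N5. N7 carries a formal negative charge and the trifluoroacetyl group. Partner B has the double bond C6-C9, with a methyl group on each carbon. Two new bonds form, N3-C6 and N7-C9, and the product is a ring of five atoms: N3, N5, N7, C9 and C6. In that ring C6-C9 drops to a single bond, and N3-N5 drops to a single bond.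

What should the saddle point look like? The forecaster reasoned that the trifluoroacetyl group would draw negative charge away from N7 and blunt its nucleophilicity. It reasoned that the methyl-bearing N3 would keep more electron density. The forecaster judged partner B unpolarised and thought the dipole would set the imbalance. N3-C6 should therefore stand somewhat ahead of N7-C9, and N7-C9 should be the longer contact. The forecaster judged the transition state central.

How high should the step be? The forecaster thought the dipole fairly reactive. It reasoned that an unactivated alkene with two methyl groups would make the approach harder. The trifluoroacetyl group should also weaken the donor ability of the dipole, with no matching acceptor on the alkene. The forecaster concluded with one figure for the barrier above the complex of the partners.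

Now the calculation, one question at a time. What lengths does the saddle point have? The optimised structure has an N3-C6 distance of 2.09 Å at the transition state. The forecast of 2.15 Å for N3-C6 came out 0.06 Å too long, which counts as a hit. At the N7 end stands an N7-C9 distance of 2.16 Å. The forecast of 2.30 Å for N7-C9 came out 0.14 Å too long, which counts as a hit. The finished ring has an N3-C6 distance of 1.47 Å at the product end of the path and an N7-C9 distance of 1.48 Å.

How far have the bonds changed at the saddle point? The bond orders are of Wiberg's kind, in the IAO basis and the charges are IAO charges, at B3LYP-D3(BJ)/def2-SVP. The computed structure holds N3-C6 with a bond order of 0.41 at the transition state and N7-C9 with a bond order of 0.33. The bonds of the two partners stand at N3-N5 with a bond order of 1.29, C6-C9 with a bond order of 1.45 and N5-N7 with a bond order of 1.19. N3-C6 stands at 40% of its change in bond order, and N7-C9 stands at 35% of its change in bond order. The two forming bonds have made 38% of their change in bond order on average. Turning to the place of the saddle point on the path, the blind forecast that the transition state would be central does not hold: this is an early transition state.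

Which way does charge move between the partners? Partner B has given up 0.13 e of charge at the transition state, and partner A has taken up 0.13 e of charge at the transition state.

What does the step cost? Barriers are counted from the complex of the two partners; unless something else is named they are given in electronic energy, in the gas phase, at ωB97M-V/def2-TZVP//B3LYP-D3(BJ)/def2-SVP. The path runs in one stage, with a reaction energy in electronic energy between the minima at the two ends of the path at ωB97M-V/def2-TZVP//B3LYP-D3(BJ)/def2-SVP in the gas phase that comes to -41.0 kcal/mol. The orbitals of the two partners stand apart as follows in the calculation: the gap from the HOMO of partner B to the LUMO of partner A at B3LYP-D3(BJ)/def2-SVP, 4.3 eV, is smaller than the gap from the HOMO of partner A to the LUMO of partner B at B3LYP-D3(BJ)/def2-SVP, 7.7 eV. Bending the partners into shape has its price: the electronic distortion energy of partner A at B3LYP-D3(BJ)/def2-SVP in the gas phase, 13.7 kcal/mol, is larger than that of partner B, 9.8 kcal/mol. The 13.7 kcal/mol of electronic energy to distort partner A, the 9.8 kcal/mol of electronic energy to distort partner B and the electronic interaction energy of -19.6 kcal/mol between them add up to the barrier of 3.9 kcal/mol in electronic energy above the separated molecules at B3LYP-D3(BJ)/def2-SVP in the gas phase.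

For the step as a whole the calculation arrives at a barrier of 16.3 kcal/mol in electronic energy above the complex of the two partners at ωB97M-V/def2-TZVP//B3LYP-D3(BJ)/def2-SVP in the gas phase. The blind forecast of 20.0 kcal/mol for the barrier in electronic energy above the complex of the two partners at ωB97M-V/def2-TZVP//B3LYP-D3(BJ)/def2-SVP in the gas phase came out 3.7 kcal/mol too high.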